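Notes to self: one halogen swap on a ketene. Both reactions use the same aldehyde, `COCC[CH:4]=[O:5]`, with a methoxyethyl chain on its carbonyl carbon, C4. The partner is a halogenated ketene: `O=C=CCl` in the chloro member and `O=C=CF` in the fluoro member. The chloro case with its labels is `O=[C:2]=[CH:8]Cl.COCC[CH:4]=[O:5]>>COCC[C@@H:4]1[C@@H:8](Cl)[C:2](=O)[O:5]1`. The halogen is the one change, and it stands directly on C8, the terminal ketene carbon. C8 is itself a reacting atom: C8-C4 forms, and C2-O5 forms between the central ketene carbon and the aldehyde oxygen. The products are four-membered lactone rings, `COCC[C@H]1OC(=O)[C@@H]1Cl` and `COCC[C@H]1OC(=O)[C@@H]1F`.

The forecaster reasoned that O5 would attack C2 and that C8 would swing in only later. It expected negative charge to build up on the ketene fragment, in part on C8. The forecaster thought that fluorine would sit uneasily beside a carbon gaining anionic character. It reasoned that chlorine would accept the developing charge in low-lying antibonding orbitals and would show less back-donation into the ketene. The forecaster concluded that the chloro member would have the lower barrier. The forecaster guessed a size for the gap as well.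

The level is ωB97M-V/def2-TZVP//B3LYP-D3(BJ)/def2-SVP in the gas phase and the energies are given in electronic energy, unless something else is named; a barrier is counted from the separated molecules. On the order of the two barriers, the blind forecast that the chloro member would have the lower barrier does not hold: the barrier in electronic energy above the separated molecules at ωB97M-V/def2-TZVP//B3LYP-D3(BJ)/def2-SVP in the gas phase for the fluoro member, 9.8 kcal/mol, is lower than that for the chloro member, 14.9 kcal/mol. The blind forecast of 1.5 kcal/mol for the gap by which the chloro member would lie below the other, both barriers taken in electronic energy above the separated molecules at ωB97M-V/def2-TZVP//B3LYP-D3(BJ)/def2-SVP in the gas phase, came out 6.6 kcal/mol too large. Read across the swap, the barrier in electronic energy above the separated molecules at ωB97M-V/def2-TZVP//B3LYP-D3(BJ)/def2-SVP in the gas phase of the chloro member lies 5.1 kcal/mol above that of the fluoro member.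

Now the transition states, starting from the carbon that carries the halogen. By bond order is meant the Wiberg bond order in the IAO basis, at B3LYP-D3(BJ)/def2-SVP. The chloro member shows 2.38 Å for C8-C4 and 1.72 Å for C2-O5 at the transition state of the chloro member, and the fluoro member shows 2.41 Å for C8-C4 and 1.79 Å for C2-O5 at the transition state of the fluoro member. The two members are about the same in the C8-C4 distance, the mean share of their change in bond order that the two forming bonds have made and the synchronicity, all at the transition state. The transition state is early in both members. The contrast sits at C2, the carbon taking on O5: C2-O5 at the transition state of the fluoro member, 1.79 Å, is longer than that bond at the transition state of the chloro member, 1.72 Å.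

The step ends at the lactone, and there the reaction energy in electronic energy between the separate, relaxed molecules of the two sides at ωB97M-V/def2-TZVP//B3LYP-D3(BJ)/def2-SVP in the gas phase for the chloro member, -40.0 kcal/mol, is higher than that for the fluoro member, -47.1 kcal/mol. For the level behind the geometries, the barrier in electronic energy above the separated molecules at B3LYP-D3(BJ)/def2-SVP in the gas phase for the fluoro member, 4.6 kcal/mol, is lower than that for the chloro member, 9.2 kcal/mol.

And the C2-O5 distance at the transition state: does it go along with the barrier?

In this pair the lower barrier in electronic energy above the separated molecules at ωB97M-V/def2-TZVP//B3LYP-D3(BJ)/def2-SVP in the gas phase goes with the longer C2-O5 distance at the transition state.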